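Let us draw the step on the board before anyone says a word about it: `c1ccc([C:3]([CH:7]=[C:4]=[O:6])=[O:2])cc1.FC(F)(F)[C:8]#[CH:10]>>FC(F)(F)[c:8]1[c:4](=[O:6])[cH:7][c:3](-c2ccccc2)[o:2][cH:10]1`.

First the forecaster pictured C4 as a strongly electrophilic ketene carbon. Before we follow that thought, we should name what we are looking at. As drawn, from left to right, this step is a [4+2] cycloaddition of an alpha-oxoketene with an alkyne to a 4H-pyran-4-one. Partner A is `[O:6]=[C:4]=[CH:7][C:3](=[O:2])c1ccccc1`, which bears O2, C3, C4, O6 and C7, and partner B is `[CH:10]#[C:8]C(F)(F)F`, which bears C8 and C10.

Now we read the drawing atom by atom. O2 is the ketone oxygen on C3, and C3 carries the phenyl ring. C7 links C3 to C4, and C4 carries O6. In partner B the trifluoromethyl group stands on C8 and the hydrogen stands on C10. Two bonds form, O2-C10 and C4-C8. The product as drawn carries a six-membered ring.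

Back to the forecaster and its electrophilic carbon. The forecaster reasoned that C8 should engage C4 early, with C4-C8 already short at the transition state. It reasoned that O2 would be a weak nucleophile toward an alkyne carbon. The forecaster argued that charge building on C10 would be only moderately stabilized, so O2-C10 should lag behind and stay long.

The height of the barrier was the next question on its list. The forecaster judged that both partners would be electron poor, so neither normal nor inverse demand should be well matched. It reasoned that an alkyne triple bond would be a reluctant partner, and that both factors should push the barrier up. The forecaster concluded that the transition state should sit early, because one bond would only be beginning and the product would be strongly stabilized.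

We turn to the calculation and fix a convention on the board: unless something else is named, an energy here is an electronic energy at ωB97M-V/def2-TZVP on geometries from B3LYP-D3(BJ)/def2-SVP in the gas phase, and a barrier is counted from the separated molecules. How high is the climb, then? In the calculation, keeping the structures of the saddle point and of the minima on both sides as B3LYP-D3(BJ)/def2-SVP gave them, the barrier in electronic energy above the separated molecules in the gas phase is 14.0 kcal/mol at B3LYP-D3(BJ)/def2-SVP, 19.0 kcal/mol at B3LYP/6-31G(d), 18.9 kcal/mol at M06-2X/6-31G(d), 23.6 kcal/mol at ωB97X-D/def2-TZVP and 21.7 kcal/mol at ωB97M-V/def2-TZVP. The blind forecast of 26.0 kcal/mol for the barrier in electronic energy above the separated molecules at ωB97M-V/def2-TZVP//B3LYP-D3(BJ)/def2-SVP in the gas phase lies 4.3 kcal/mol over the calculated value. Across the whole step we write down a reaction energy in electronic energy between the separate, relaxed molecules of the two sides at ωB97M-V/def2-TZVP//B3LYP-D3(BJ)/def2-SVP in the gas phase that comes to -60.8 kcal/mol.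

What does each partner pay to take on its shape at the saddle point? The electronic distortion energy of partner A at B3LYP-D3(BJ)/def2-SVP in the gas phase, 11.6 kcal/mol, and that of partner B, 11.8 kcal/mol, are about the same. Beside those two entries we note an electronic interaction energy of -9.5 kcal/mol between the two distorted partners at the transition state at B3LYP-D3(BJ)/def2-SVP in the gas phase. And how do the frontier orbitals of the two partners line up? The gap from the HOMO of partner A to the LUMO of partner B at B3LYP-D3(BJ)/def2-SVP, 6.8 eV, and the gap from the HOMO of partner B to the LUMO of partner A at B3LYP-D3(BJ)/def2-SVP, 7.0 eV, are about the same.

Now we look at the saddle point itself, one new contact at a time. The optimised structure has O2-C10 at 2.05 Å at the transition state. The forecast of 2.70 Å for O2-C10 is 0.65 Å longer than the calculated value. The second contact is on the board next, and the same structure has C4-C8 at 2.23 Å. The forecast of 2.05 Å for C4-C8 is 0.18 Å shorter than the calculated value. For comparison we write beside these two entries O2-C10 at 1.34 Å at the product end of the path and C4-C8 at 1.48 Å.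

Lengths are one way of reading a bond, and we want a second one. The bond orders are of Wiberg's kind, in the IAO basis and the charges are IAO charges, at B3LYP-D3(BJ)/def2-SVP. The path runs in one stage, and along the path C4-C8 and O2-C10 change together. For the two new bonds the saddle point carries an O2-C10 bond order of 0.27 at the transition state and a C4-C8 bond order of 0.24. Within partner A we find a C3-C7 bond order of 1.23, an O2-C3 bond order of 1.53 and a C7-C4 bond order of 1.43. Now we put the progress of each new bond on the board. O2-C10 has covered 24% of the way to its product bond order, and C4-C8 has covered 23% of the way to its product bond order. On average the two forming bonds stand at 23% of their change in bond order.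

One question remains on the board, the place of the saddle point on the path. The blind forecast that the transition state would be early holds: this is an early transition state.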